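Let me start with what both paths have in common. The two starting molecules are the same: `C[CH:2]=[C:3]=O` and `COc1ccccc1[CH:6]=[O:8]`. One molecule carries a methyl group on C2, and C2 is double-bonded to C3, which is double-bonded to its own oxygen as well. The other has C6 double-bonded to O8, and C6 hangs on a benzene ring with a methoxy group on the neighbouring ring carbon.

Now I pair up the atoms. C2 meets C6, and C3 meets O8. C2-C6 forms. C3-O8 forms. C2-C3 drops to a single bond. C6-O8 drops to a single bond. I walk round the product and count. It is a four-membered ring of three carbons and one oxygen, and one of those carbons keeps a carbonyl oxygen. All of that is common ground: same atoms, same bonds.

Then where is the fork? It lies in the two substituted ring atoms. C2 bears the methyl group, and C6 bears the ring with the methoxy group. Both atoms are stereocentres. The trans lactone path ends at `COc1ccccc1[C@H]1OC(=O)[C@@H]1C`. The cis lactone path ends at `COc1ccccc1[C@H]1OC(=O)[C@H]1C`. The bonds give me no way to tell the paths apart, so I go by these names.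

I have three open questions. At each transition state, how far has each new bond come? How high is each barrier? And in what do the two saddle points differ?

I fix my terms before I read any bond: by bond order is meant the Wiberg bond order in the IAO basis, by charge the IAO charge, at B3LYP-D3(BJ)/def2-SVP.

I take the trans lactone path now. The optimised structure has C2-C6 at 2.59 Å and C3-O8 at 1.58 Å at the transition state of the trans lactone path. Which of the two new bonds has come further? C3-O8 is further along than C2-C6 at the transition state of the trans lactone path. I note that and move on.

Now the cis lactone path, with the same question. Its optimised structure has C2-C6 at 2.53 Å and C3-O8 at 1.66 Å at the transition state of the cis lactone path. At the transition state of the cis lactone path, C2-C6 is less advanced than C3-O8. That settles my first question for both paths.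

Next come the energies, and I need the convention in place: the level is ωB97M-V/def2-TZVP//B3LYP-D3(BJ)/def2-SVP in the gas phase and the energies are given in electronic energy, unless something else is named; a barrier is counted from the separated molecules. I look at the two products before I look at the barriers. The reaction energy in electronic energy between the separate, relaxed molecules of the two sides at ωB97M-V/def2-TZVP//B3LYP-D3(BJ)/def2-SVP in the gas phase on the cis lactone path, -34.0 kcal/mol, and that on the trans lactone path, -33.8 kcal/mol, are about the same.

Now the barriers, the second question. I set the two paths side by side. Going from the cis lactone path to the trans lactone path lowers the barrier in electronic energy above the separated molecules at ωB97M-V/def2-TZVP//B3LYP-D3(BJ)/def2-SVP in the gas phase by 2.7 kcal/mol, from 23.0 kcal/mol to 20.3 kcal/mol. That gives me the verdict: the trans lactone path is favoured over the cis lactone path, of the paths computed. Beside that pair I set a second one: the barrier in electronic energy above the separated molecules at B3LYP-D3(BJ)/def2-SVP in the gas phase on the trans lactone path, 13.5 kcal/mol, is lower than that on the cis lactone path, 16.9 kcal/mol.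

That leaves the third question, and I take it one point at a time. Where along the way does each saddle point stand? The transition state of the trans lactone path is central, and the transition state of the cis lactone path is early.

Next I go bond by bond. What about the new carbon-carbon bond? C2-C6 at the transition state of the trans lactone path, 2.59 Å, is longer than that bond at the transition state of the cis lactone path, 2.53 Å. And the new carbon-oxygen bond? C3-O8 at the transition state of the cis lactone path, 1.66 Å, is longer than that bond at the transition state of the trans lactone path, 1.58 Å.

I turn to the charges on the four reacting atoms, and I start with the carbon that meets the oxygen. The charge on C3 at the transition state of the cis lactone path, 0.43 e, and that at the transition state of the trans lactone path, 0.43 e, are about the same. I leave that one there. Now the two atoms of the old carbonyl group. The charge on C6 at the transition state of the trans lactone path, 0.17 e, is more negative than that at the transition state of the cis lactone path, 0.21 e. The charge on O8 at the transition state of the cis lactone path, -0.38 e, is more negative than that at the transition state of the trans lactone path, -0.32 e. One atom remains, the one that carries the methyl group. The two saddle points show a charge of -0.29 e on C2 at the transition state of the trans lactone path and a charge of -0.27 e on C2 at the transition state of the cis lactone path.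

I have one question left to put to the pair. Does the C3-O8 distance at the transition state go along with the barrier here?

In this pair the lower barrier in electronic energy above the separated molecules at ωB97M-V/def2-TZVP//B3LYP-D3(BJ)/def2-SVP in the gas phase goes with the shorter C3-O8 distance at the transition state.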